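Which bonds have to be made and broken in `CS[C:1](=[S:6])[O:4][CH2:9][C@H:2](C)C(C)=O>>CS[C:1]([SH:6])=[O:4].CC(=O)[C:2](C)=[CH2:9]`, and what do two kinds of calculation give for the barrier of this step?

The step drawn here, read from left to right, is a Chugaev elimination.

Start with the bonds. One bond forms: H2-S6, a new bond between the hydrogen H2 and the sulfur S6. Two bonds break: H2-C2, which takes that hydrogen off the carbon C2, and C9-O4, which parts the oxygen O4 from the methylene carbon C9. Three further bonds change their order: C2-C9 rises to a double bond, O4-C1 rises to a double bond, and C1-S6 drops to a single bond.

Now look at what sits at these atoms. The reactant is a single molecule, a xanthate. Its carbon C1 bears a methylthio group, a double bond to S6 and a single bond to O4. O4 is joined to the methylene carbon C9, and C9 is joined to C2. C2 is a stereocentre with four different groups on it: H2, C9, a methyl group and an acetyl group. Along the chain, H2 stands five bonds from S6. At the saddle point the reacting atoms H2, S6, C1, O4, C9 and C2 form a ring of six atoms.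

The step gives two molecules. One is `CS[C:1](=[O:4])[SH:6]`, where S6 now bears the former H2 and C1 bears a double bond to O4. The other is `[CH2:9]=[C:2](C)C(C)=O`, an enone with a new double bond between C2 and the methylene end C9.

Counted from the reactant at its lowest located minimum: electronic energies, gas phase, geometries from B3LYP-D3(BJ)/def2-SVP throughout.

This step's barrier is 35.3 kcal/mol at B3LYP-D3(BJ)/def2-SVP and 33.3 kcal/mol at B3LYP-D3(BJ)/def2-TZVP: it moves by -2.0 kcal/mol.

Over 94 steps of the class, computed alike, that change has a median of -1.6 kcal/mol; its middle eight tenths run from -2.3 kcal/mol to -1.0 kcal/mol: this step lies inside that span.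

A next step of this class computed alike: its barrier at B3LYP-D3(BJ)/def2-SVP plus the class's median, give or take 0.7 kcal/mol, is what to expect at B3LYP-D3(BJ)/def2-TZVP: it held in eight of ten or more of these steps.

For this step too the sum came within the allowance: 33.7 kcal/mol, 0.4 kcal/mol from its barrier at B3LYP-D3(BJ)/def2-TZVP; with nothing added the two barriers lie 2.0 kcal/mol apart; this step is one of the 94 steps counted.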